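How high is the barrier of this step, when one saddle point seems to come with several different numbers?

Let us start from the drawing, `CC(C)[C:9]1=[C:1](C)[CH2:4]C[CH2:7]1>>CC(C)[C:9]1=[CH:7]C[CH:4]=[C:1]1C.[H][H]`. The isopropyl group sits on C9 and the methyl group on C1, and these two carbons share the ring double bond. C7 stands next to C9 and carries H7, while C4 stands next to C1 and carries H4. The reacting hydrogens therefore sit on the two ring carbons that flank the substituted double bond. C4-H4 and C7-H7 break, and H7-H4 forms. C9-C1 drops to a single bond, while C7-C9 and C1-C4 rise to double bonds.

As drawn, from left to right, this step is a loss of dihydrogen from a five-membered ring (a 1,4-elimination across the ring).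

What could one foresee from the structures alone? The forecaster reasoned that trading two carbon-hydrogen bonds for one hydrogen-hydrogen bond and one additional pi bond would cost energy. It thought that conjugation of the two new double bonds would return part of that energy. The forecaster concluded that the reaction would be clearly uphill. The forecaster argued that both carbon-hydrogen bonds would have to stretch before the new bond between the hydrogens was appreciably formed. It reasoned that the reverse addition of dihydrogen would itself be demanding, and that adding the reaction energy to it would give the forward barrier.

Now we can turn to the calculation. What follows is electronic energy at ωB97M-V/def2-TZVP on geometries from B3LYP-D3(BJ)/def2-SVP in the gas phase, with each barrier counted from the reactant at its lowest located minimum, wherever nothing else is named. The calculation assigns the step a 64.9 kcal/mol barrier at ωB97M-V/def2-TZVP//B3LYP-D3(BJ)/def2-SVP in the gas phase, in electronic energy, above the reactant at its lowest located minimum. As for the climb itself, the blind forecast of 66.0 kcal/mol for the barrier in electronic energy above the reactant at its lowest located minimum at ωB97M-V/def2-TZVP//B3LYP-D3(BJ)/def2-SVP in the gas phase proved 1.1 kcal/mol too high, which counts as a hit.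

Your several numbers start here: the saddle point stays put, and the kind of energy changes. Zero-point energy is the vibrational energy that a molecule retains even in its lowest vibrational state. With that term included, the step has a 59.7 kcal/mol barrier at ωB97M-V/def2-TZVP//B3LYP-D3(BJ)/def2-SVP in the gas phase, in electronic energy with zero-point energy, above the reactant at its lowest located minimum. Enthalpy comes next, and the step shows a 59.4 kcal/mol barrier at ωB97M-V/def2-TZVP//B3LYP-D3(BJ)/def2-SVP in the gas phase, in enthalpy, above the reactant at its lowest located minimum. Then we reach free energy, where the step has a 59.7 kcal/mol barrier at ωB97M-V/def2-TZVP//B3LYP-D3(BJ)/def2-SVP in the gas phase, in free energy (harmonic, 1 atm), above the reactant at its lowest located minimum. Changing the standard state gives a 59.7 kcal/mol barrier at ωB97M-V/def2-TZVP//B3LYP-D3(BJ)/def2-SVP in the gas phase, in free energy (harmonic, 1 M), above the reactant at its lowest located minimum. Turning to the low modes, we find a 59.9 kcal/mol barrier at ωB97M-V/def2-TZVP//B3LYP-D3(BJ)/def2-SVP in the gas phase, in free energy (low modes after Grimme, 1 atm), above the reactant at its lowest located minimum. With both of those choices made, the step has a 59.9 kcal/mol barrier at ωB97M-V/def2-TZVP//B3LYP-D3(BJ)/def2-SVP in the gas phase, in free energy (low modes after Grimme, 1 M), above the reactant at its lowest located minimum.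

Where does the step lead? The path ends with a 30.9 kcal/mol reaction energy at ωB97M-V/def2-TZVP//B3LYP-D3(BJ)/def2-SVP in the gas phase, in electronic energy, between the minima at the two ends of the path. The geometry method gives a 30.9 kcal/mol reaction energy at B3LYP-D3(BJ)/def2-SVP in the gas phase, in electronic energy, between the minima at the two ends of the path. The final figure is a 32.3 kcal/mol reaction energy at ωB97M-V/def2-TZVP//B3LYP-D3(BJ)/def2-SVP in the gas phase, in electronic energy, between the separate, relaxed molecules of the two sides. The blind forecast of 27.0 kcal/mol for the reaction energy in electronic energy between the separate, relaxed molecules of the two sides at ωB97M-V/def2-TZVP//B3LYP-D3(BJ)/def2-SVP in the gas phase proved 5.3 kcal/mol too low.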